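Which bonds have to change in `c1coc(c1)C(Nc1ccc(Nc2c3c(n(nc3)C)[n:2]cn2)cc1)=O.[CH3:7][Br:6]>>c1(C(=O)Nc2ccc(Nc3nc[n+:2]([CH3:7])c4c3cnn4C)cc2)occc1.[Br-:6]`? N2-C7 has to form, and C7-Br6 has to break. In kind, the step is a halide displacement at carbon by the ring nitrogen of a pyridine-type heteroarene.

What sits around the reacting atoms? The substrate is a fused pair of rings: one six-membered with two ring nitrogens, the other five-membered with two ring nitrogens, one of which carries a methyl group. N2 has two ring neighbours, a carbon with one hydrogen and a fusion carbon, and that fusion carbon also bonds to the methyl-bearing nitrogen. N2 carries no hydrogen and no substituent. Opposite N2 in its ring, a carbon bears an amine link to a benzene ring, and the para position of that benzene ring carries a furan carboxamide group. C7 carries three hydrogens beside Br6.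

A sceptic wants two reference lengths before judging any transition state. The bromomethane has C7-Br6 of length 1.94 Å at the reactant end of the path, and the product has N2-C7 at 1.46 Å at the product end of the path.

What do the two bonds measure between those pictures, at the transition state? The optimised structure has lengths of 1.91 Å for N2-C7 and 2.50 Å for C7-Br6 in the transition state. Lengths are one measure, and there is a second: bond orders (Wiberg) and charges were taken from GFN2-xTB. How much of each bond is present at the saddle point? The calculation assigns N2-C7 with a bond order of 0.40 at the transition state and C7-Br6 with a bond order of 0.53.

Where does Br6 stand with respect to N2 and C7 in that structure? The geometry has N2-C7-Br6 at 178° in the transition state.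

Which partner gives electrons? In the calculation, the substrate has given up charge at the saddle point, and the bromomethane has taken up charge at the transition state.

What remains open is the energy, and it needs its terms: gas-phase electronic energy is meant, counted from the separate molecules, save where noted. The neural network potential OrbMol v2 yielded both energies and geometries. How high is this step? The computed answer is a barrier of 30.6 kcal/mol. The barrier is that of a single starting conformer. The potential stands in for ωB97M-V with def2-TZVPD.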